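In `O([O-:6])[N+:8](=[CH2:9])[CH3:3]>>O([O:6][CH3:3])[N:8]=[CH2:9]`, C3-O6 has to be made and C3-N8 has to be broken: what barrier does the step carry, and how does that barrier stand among steps of its class? In this step a carbon-oxygen bond forms and a carbon-nitrogen bond breaks; the steps of its class, steps that start from one molecule, taken from a public data set and computed anew, all share this pattern of bonds between the same elements. The sorting looks at the changing bonds and at which of them share an atom, at nothing beyond in the molecule; the members hold up to 10 non-hydrogen atoms. The reactant `[CH2:9]=[N+:8]([CH3:3])O[O-:6]` is a neutral molecule of five non-hydrogen atoms with two formal charges, plus on N8 and minus on O6. N8 has three neighbours: the methyl carbon C3, the methylene carbon C9 through a double bond, and an unlabelled oxygen. That unlabelled oxygen stands between N8 and O6 and is joined to each of them by a single bond. O6 is the terminal atom of this nitrogen-oxygen-oxygen chain, and the unlabelled oxygen is its one neighbour. C3 bears three hydrogens and is joined to the rest of the molecule through N8. The methyl carbon changes partner across the arrow: it is bound to N8 on the left and to O6 on the right, with the unlabelled oxygen between those two atoms. In the product `[CH2:9]=[N:8]O[O:6][CH3:3]`, the new C3-O6 bond gives O6 a methyl group beside the unlabelled oxygen, N8 has C9 and the unlabelled oxygen as its two neighbours, and both atoms are neutral as drawn. Both barriers are electronic energies in the gas phase, counted from the minimum at the reactant end of the path, on geometries from B3LYP-D3(BJ)/def2-SVP. This step's barrier reads 37.7 kcal/mol at B3LYP/def2-SVP and 37.9 kcal/mol at B3LYP-D3(BJ)/def2-SVP, a move by +0.2 kcal/mol. Over 145 steps of the class, computed alike, that change has a median of +0.8 kcal/mol; its middle eight tenths run from +0.2 kcal/mol to +1.2 kcal/mol: this step lies at the lower edge of that span. The rule to carry over to a next step of this class computed alike: barrier at B3LYP/def2-SVP plus the class's median gives the barrier at B3LYP-D3(BJ)/def2-SVP, within 0.6 kcal/mol for eight of ten or more of the steps counted. This step's own barriers, 37.7 kcal/mol at B3LYP/def2-SVP and 37.9 kcal/mol at B3LYP-D3(BJ)/def2-SVP, differ by 0.2 kcal/mol; the sum with the median, 38.5 kcal/mol, is 0.6 kcal/mol off, within the allowance; for this one step adding the median widens the miss. This step belongs to the 145 steps counted.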